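Question: for the addition of `CC[C:5]#[N+:9][O-:7]` to `[CH2:2]=[C:8](Br)C(=O)OC` giving `CCC1=NOC[C@]1(Br)C(=O)OC`, how high is the barrier, how long are the two new bonds at the transition state, and where on the path does that transition state lie?

The forecaster could see the drawn structures, the list of bonds that change, the method and the medium. It could see no energy, no length and no bond order. The structures alone say this much. C5 is the carbon of the linear carbon-nitrogen-oxygen unit and carries the ethyl group, N9 stands in the middle, and O7 is the terminal oxygen with the formal negative charge. In the other molecule C8 carries the bromine and the ester group, and C2 is the methylene end of the double bond. C5-C8 forms and O7-C2 forms, so a five-membered ring closes in the product. C8-C2 drops to a single bond, and C5-N9 drops from a triple to a double bond. To fix the names, partner A is `CC[C:5]#[N+:9][O-:7]`, which bears C5, O7 and N9, and partner B is `[CH2:2]=[C:8](Br)C(=O)OC`, which bears C2 and C8.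

The forecaster reasoned that both new bonds would arise in one transition state. It reasoned that the ester group should make C2 the terminus which C5 would seek by itself. Joining C5 to the doubly substituted C8 should therefore cost something in electronic matching and in ease of approach, the forecaster argued. The forecaster expected a barrier above that of a plain acrylate for this reason, but it thought that the reactive three-atom unit and the large energy release on ring closure should keep the cost down. The ester arrangement given for this path was expected to add little. On the lengths, the forecaster pictured C5-C8 as partly made yet stretched by the substituents on C8. It expected O7-C2 to be the longer of the two contacts, which it judged to be the usual habit of the oxygen end. The forecaster argued that making two single bonds and a ring should release much energy, so it expected a transition state reached with both contacts still long, and it called that transition state early.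

Now the calculation, geometry to begin with. In the optimised saddle point the reacting atoms form a ring of five, and the carbon-carbon contact appears as C5-C8 measuring 2.24 Å at the transition state. The forecast of 2.28 Å for C5-C8 was 0.04 Å too long, which counts as a hit. The carbon-oxygen contact appears as O7-C2 measuring 2.11 Å. On that second distance, the forecast of 2.38 Å for O7-C2 was 0.27 Å too long. For scale, the finished ring has C5-C8 measuring 1.51 Å at the product end of the path and O7-C2 measuring 1.43 Å.

The energy needs a convention: barriers are counted from the complex of the two partners; unless something else is named they are given in electronic energy, in the gas phase, at B3LYP-D3(BJ)/def2-TZVP//B3LYP-D3(BJ)/def2-SVP. Pulling the two molecules apart as the starting point leaves a barrier of 6.2 kcal/mol in electronic energy above the separated molecules at B3LYP-D3(BJ)/def2-SVP in the gas phase. That number can be taken to pieces: the 19.8 kcal/mol of electronic energy to distort partner A, the 6.1 kcal/mol of electronic energy to distort partner B and the electronic interaction energy of -19.7 kcal/mol between them add up to the barrier of 6.2 kcal/mol in electronic energy above the separated molecules at B3LYP-D3(BJ)/def2-SVP in the gas phase. From the complex, the climb comes out as a barrier of 15.7 kcal/mol in electronic energy above the complex of the two partners at B3LYP-D3(BJ)/def2-TZVP//B3LYP-D3(BJ)/def2-SVP in the gas phase. The blind forecast of 14.0 kcal/mol for the barrier in electronic energy above the complex of the two partners at B3LYP-D3(BJ)/def2-TZVP//B3LYP-D3(BJ)/def2-SVP in the gas phase was 1.7 kcal/mol too low, which counts as a hit. Beyond the saddle point the ring closure ends with a reaction energy of -31.2 kcal/mol in electronic energy between the minima at the two ends of the path at B3LYP-D3(BJ)/def2-TZVP//B3LYP-D3(BJ)/def2-SVP in the gas phase.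

What remains is the place of the transition state on the path, and that is read from bond orders: by bond order is meant the Wiberg bond order in the IAO basis, by charge the IAO charge, at B3LYP-D3(BJ)/def2-SVP. The computed structure shows a bond order of 0.28 for C5-C8 at the transition state and a bond order of 0.33 for O7-C2. Of the bonds already present, the double bond of partner B stands at a bond order of 1.54 for C8-C2. As a share of the whole change, the two forming bonds have made 30% of their change in bond order on average. Concerning the position, the blind forecast that the transition state would be early holds: the transition state is early. For steps of this kind the more reliable ωB97M-V/def2-TZVP puts the reaction energy about 12 kcal/mol lower than B3LYP-D3(BJ)/def2-TZVP does, which would make it about -43 kcal/mol for this step. ωB97M-V/def2-TZVP also gives this step a barrier of 16.4 kcal/mol above the complex of the two partners, though it may overshoot there.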